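Take a look at the step in front of you: `COC(=O)[C:5]([C:8](C(C)=O)=[CH2:1])=[N+:4]=[N-:7]>>COC(=O)[C:5]1=[C:8](C(C)=O)[CH2:1][N:7]=[N:4]1`. Which groups sit on or next to the reacting atoms? C5 carries the ester group and the diazo unit, with N4 bonded to C5 and N7 at the open end. Beside it stands C8, which carries the acetyl group and is double-bonded to C1, a methylene end. As drawn, from left to right, this step is a 1,5-electrocyclisation of a vinyldiazo compound to a 3H-pyrazole. What do you see when you read along the chain? The atoms C1, C8, C5, N4 and N7 line up in that order, with a formal plus charge drawn on N4 and a formal minus charge on N7. Which bonds change? C1-N7 forms, joining the two ends of the chain. C1-C8 and C5-N4 drop to single bonds, and C5-C8 rises to a double bond. What is new in the product? You get a five-membered ring without formal charges, with C1 as its methylene and the acetyl and ester groups on the two carbons of its carbon-carbon double bond. Barriers from the reactant at its lowest located minimum, in electronic energy, in the gas phase, on geometries optimised at B3LYP-D3(BJ)/def2-SVP. The barrier of this step: 32.7 kcal/mol at B3LYP/def2-SVP; 32.2 kcal/mol at B3LYP-D3(BJ)/def2-SVP; the move, -0.5 kcal/mol. The class's own record, 65 steps computed alike: a median move of -0.3 kcal/mol, eight of ten from -0.7 kcal/mol to -0.1 kcal/mol: this step lies inside that span. The class's median move is small, -0.3 kcal/mol, so it is the allowance that counts; take the barrier at B3LYP/def2-SVP of a next step computed alike and add the median of its class; the barrier at B3LYP-D3(BJ)/def2-SVP should lie within 0.4 kcal/mol of that: eight of ten or more of the counted steps lay inside. With nothing added this step's barriers at B3LYP/def2-SVP and at B3LYP-D3(BJ)/def2-SVP lie 0.5 kcal/mol apart; the sum with the median, 32.4 kcal/mol, is 0.2 kcal/mol off, within the allowance. The 65 steps counted include this step.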